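I start from the drawings. The hydrogen member is `[H]/N=[C:2](\[N:6]=[CH:5]/C)[NH:3]N`, the methyl member is `[H]/N=[C:2](\[N:6]=[CH:5]/C)[N:3](C)N`. In both, N3 carries an amino group and is bonded to C2. C2 also carries an imino group and N6. N6 is double-bonded to C5, and C5 bears a methyl group and a hydrogen. The one new bond is N3-C5, which forms. The product, `[H]/N=[C:2]1\[N-:6][C@H:5](C)[N@@H+:3]1N` for the hydrogen member, is drawn with a positive formal charge on N3 and a negative one on N6. The varied group sits on N3 itself, an atom that takes on a bond.

What would that do? The forecaster reasoned that a methyl group on the attacking nitrogen should stabilise the positive charge that would develop there. It thought that the transition state would already feel this. The forecaster argued that the methyl group could also disturb the conjugation of the lone pair on the attacking nitrogen in the reactant, which would shorten the climb from that minimum. Against this it expected a cost from packing one more group around the small ring. The forecaster concluded that the first two effects should outweigh the third, and that the methyl member would have the lower barrier by a narrow margin.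

Now I need energies: the level is ωB97M-V/def2-TZVP//B3LYP-D3(BJ)/def2-SVP in the gas phase and the energies are given in electronic energy, unless something else is named; a barrier is counted from the minimum at the reactant end of the path. On which member: the blind forecast that the methyl member would have the lower barrier holds: the barrier in electronic energy above the minimum at the reactant end of the path at ωB97M-V/def2-TZVP//B3LYP-D3(BJ)/def2-SVP in the gas phase for the methyl member, 42.1 kcal/mol, is lower than that for the hydrogen member, 46.4 kcal/mol. I commit to the difference next; the barrier in electronic energy above the minimum at the reactant end of the path at ωB97M-V/def2-TZVP//B3LYP-D3(BJ)/def2-SVP in the gas phase of the methyl member lies 4.3 kcal/mol below that of the hydrogen member. As for the size of it, the blind forecast of 2.0 kcal/mol for the gap by which the methyl member would lie below the other, both barriers taken in electronic energy above the minimum at the reactant end of the path at ωB97M-V/def2-TZVP//B3LYP-D3(BJ)/def2-SVP in the gas phase, came out 2.3 kcal/mol too small.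

Next I look at each transition state, where the reacting atoms form a ring of four atoms. I ask about the bond at the changed atom, N3-C5. In the optimised structures, N3-C5 at the transition state of the hydrogen member, 1.91 Å, is shorter than that bond at the transition state of the methyl member, 1.97 Å. How far along is it? A convention is needed here: bond orders are Wiberg bond orders in the IAO basis, at B3LYP-D3(BJ)/def2-SVP. By that count, the share of its change in bond order that N3-C5 has made at the transition state of the hydrogen member, 60%, and that at the transition state of the methyl member, 55%, are about the same. On position along the path, the transition state is central in both members. Where does the step end? At the product side, the reaction energy in electronic energy between the minima at the two ends of the path at ωB97M-V/def2-TZVP//B3LYP-D3(BJ)/def2-SVP in the gas phase for the methyl member, 28.5 kcal/mol, is lower than that for the hydrogen member, 35.9 kcal/mol. I check the geometry's own level too. The hydrogen member has a 45.9 kcal/mol barrier in electronic energy above the minimum at the reactant end of the path at B3LYP-D3(BJ)/def2-SVP in the gas phase for the hydrogen member. The methyl member has a 42.6 kcal/mol barrier in electronic energy above the minimum at the reactant end of the path at B3LYP-D3(BJ)/def2-SVP in the gas phase for the methyl member.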